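`CCC(=O)c1cccc[c:9]1[O:8][C:2](C)=[S:7]>>CCC(=O)c1cccc[c:9]1[S:7][C:2](C)=[O:8]`

`C[C:2](=[S:7])[O:8][c:9]1ccccc1Oc1ccccc1>>C[C:2]([S:7][c:9]1ccccc1Oc1ccccc1)=[O:8]`

The pair shown is made of two reactions of a single class: each time, from left to right as drawn, a 1,3 shift of an aryl group from oxygen to sulfur in O-aryl thiono compounds.

Both reactions have one reacting unit in common: a benzene ring whose carbon C9 is bonded to O8, with O8 bonded to C2, and C2 carrying a methyl group and S7. The left-hand side of the propanoyl member is a thiono compound, with the ring attached through O8 and with C2 double-bonded to S7. Its right-hand side is the isomer with the ring attached through S7 and with C2 double-bonded to O8. The left-hand and right-hand sides of the phenoxy member are related in the same way. In both reactions C9-S7 is the new bond of the right-hand side, and C9-O8 is lost from the left-hand side. O8-C2 rises to a double bond, and C2-S7 drops to a single bond.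

The one group that is changed stands on the unlabelled ring carbon next to C9. In the propanoyl member it is the propanoyl group, attached through its carbonyl carbon. In the phenoxy member it is the phenoxy group, attached through its oxygen, which bears a second benzene ring. On the left-hand side of each reaction, the group's ring carbon is the neighbour of the carbon bearing O8; on the right-hand side, it is the neighbour of the carbon bearing S7. C2 lies further off on both sides.

Lower means further towards the negative; at 1.0 kcal/mol or less apart, two reaction energies are too close to call; one definition serves both members: right-hand side less left-hand side, taken between the reactant and the product, each at its lowest located minimum; the level B3LYP-D3(BJ)/def2-SVP and the gas phase are common to the four reaction energies; the structures of reactants and products were optimised once, at B3LYP-D3(BJ)/def2-SVP, and their harmonic frequencies come from that level too; zero-point correction means adding, for each molecule, the energy that its harmonic vibrations keep at absolute zero.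

The propanoyl member has a reaction energy of -9.5 kcal/mol in electronic energy, the phenoxy member one of -11.9 kcal/mol; the two differ by 2.4 kcal/mol, with the phenoxy member the lower.

For the reaction energy in the zero-point-corrected energy the calculation returns -10.4 kcal/mol for the propanoyl member and -12.6 kcal/mol for the phenoxy member; the two differ by 2.2 kcal/mol, with the phenoxy member the lower.

Run the phenoxy member's reaction forwards and the propanoyl member's backwards, on paper: the energy of that exchange is the phenoxy member's reaction energy less the propanoyl member's.

On going from electronic energy to the zero-point-corrected energy the reaction energy of the propanoyl member shifts by -0.9 kcal/mol, the one of the phenoxy member by -0.7 kcal/mol; the difference was -2.4 kcal/mol and becomes -2.2 kcal/mol: a change of 0.2 kcal/mol.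

For this class the count runs over 160 pairs, which draw on 145 reactions: the median shift of a reaction energy is 0.6 kcal/mol in size, the median change of a difference 0.1 kcal/mol; eight in ten differences change by 0.1 kcal/mol or less; a lower member is named in electronic energy in 60 pairs; in the zero-point-corrected energy that member stays lower in 57, gives way in none, and the call is too close in 3; this pair is one of the pairs counted for the class.

Given a further pair from this class, the difference in electronic energy is kept as the estimate in the zero-point-corrected energy, with 0.1 kcal/mol either way covering eight cases out of ten; the ranking is kept in 57 of 60 ranked pairs; single reaction energies are shifted at least twice as much, 0.6 kcal/mol against 0.1 kcal/mol in the median; agreement between the two settings is counted; the accuracy of the harmonic treatment is a separate matter.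

The rule, applied to this pair, misses by 0.2 kcal/mol, outside the 0.1 kcal/mol allowed; and the phenoxy member keeps the lower reaction energy from electronic energy to the zero-point-corrected energy.

How often such an estimate holds was counted on some computed cases of the class; for further cases it may hold less often.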